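`CC(C)/[CH:9]=[S+:2]/[O-:6].C1CC([CH:4]=[CH2:5])C1>>CC(C)[C@H:9]1[S:2][O:6][CH2:5][C@@H:4]1C1CCC1`

`CC(C)/[CH:9]=[S+:2]/[O-:6].Clc1cccc([CH:4]=[CH2:5])c1>>CC(C)[C@@H:9]1[S:2][O:6][CH2:5][C@H:4]1c1cccc(Cl)c1`

Read from left to right, both reactions drawn here are of one class: each is a 1,3-dipolar cycloaddition of a sulfine (a thiocarbonyl oxide) to an alkene.

Common to both reactions is the sulfine, a three-atom chain of C9, S2 and O6. C9 carries an isopropyl group and one hydrogen and is double-bonded to S2; S2 bears a formal positive charge and O6, singly bonded to it, a formal negative charge. Common as well is the reacting part of the partner, an alkene with the double bond C4-C5, in which C5 is a terminal methylene and C4 a carbon with one hydrogen and one substituent. In both the cyclobutyl member and the 3-chlorophenyl member, two bonds form: C9-C4 joins one end of the sulfine to the substituted alkene carbon, and O6-C5 joins the other end to the methylene carbon. C9-S2 drops to a single bond, and C4-C5 drops to a single bond. The one group that is changed is the substituent on C4. In the cyclobutyl member it is a saturated four-membered carbon ring, attached through one ring carbon; in the 3-chlorophenyl member it is a benzene ring, attached through one ring carbon, with a chlorine atom at the meta position. Each group stands directly on an atom that acquires a new bond. Each product is a saturated five-membered ring of the atoms S2, O6, C5, C4 and C9, with the isopropyl group on C9, the changed group on C4, and C5 as a ring methylene.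

The energies in both media rest on the geometries optimised in the gas phase; both members' barriers are counted from the separated molecules; a gap is called only where it is larger than 1.0 kcal/mol; the numbers compared are electronic energies at B3LYP-D3(BJ)/def2-SVP. The members are compared by their exo transition states, and the endo ones are left out. The cyclobutyl member comes to a barrier of 11.1 kcal/mol in the gas phase, the 3-chlorophenyl member to one of 7.3 kcal/mol, a gap of 3.8 kcal/mol with the 3-chlorophenyl member as the lower. In a conductor-like polarizable continuum model of toluene the calculation gives 12.1 kcal/mol for the cyclobutyl member and 8.9 kcal/mol for the 3-chlorophenyl member, a gap of 3.2 kcal/mol with the 3-chlorophenyl member as the lower. The barriers move by +1.0 kcal/mol for the cyclobutyl member and by +1.6 kcal/mol for the 3-chlorophenyl member between the gas phase and the conductor-like model of toluene; with its sign, as the 3-chlorophenyl member's barrier less the cyclobutyl member's, the gap reads -3.8 kcal/mol and then -3.2 kcal/mol: a move of 0.6 kcal/mol. Over 436 counted pairs, made of 356 reactions of this class, the median size of a barrier's move is 1.2 kcal/mol, that of a gap's move 0.3 kcal/mol; 0.6 kcal/mol or less is the move of eight gaps in ten; 297 of the pairs have a gap that is called in the gas phase: in the conductor-like model of toluene the order is kept in 272 of these, turned round in none and too close to call in 25; this pair is one of those counted. With a further pair of the class in view, the gap in the conductor-like model of toluene is estimated as the gap in the gas phase, plus or minus 0.6 kcal/mol in eight cases of ten; the barriers themselves move at least twice as far: 1.2 kcal/mol in the median against 0.3 kcal/mol; these numbers are on the change of medium alone, not on how true the continuum model is. Worked on this pair: a move of 0.6 kcal/mol, within the allowance of 0.6 kcal/mol; the pair's order holds: the 3-chlorophenyl member has the lower barrier in the gas phase and in the conductor-like model of toluene.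

How often such an estimate holds was counted on some computed cases of the class; for further cases it may hold less often.

Oxidised sulfur needs a larger basis than def2-SVP. B3LYP-D3(BJ)/def2-SVP puts the gas-phase barriers too low: on the same geometries ωB97M-V/def2-TZVP gives 22.2 kcal/mol for the cyclobutyl member and 18.7 kcal/mol for the 3-chlorophenyl member.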